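`N1(c2nnc(-c3nn[c:1]([O-:6])s3)cc2)CCC(Oc2ccccc2C(F)(F)F)CC1.C([CH2:2][Br:3])=C`

O6-C2 and C2-Br3 are the bonds to watch in `N1(c2nnc(-c3nn[c:1]([O-:6])s3)cc2)CCC(Oc2ccccc2C(F)(F)F)CC1.C([CH2:2][Br:3])=C>>[CH2:2]([O:6][c:1]1nnc(s1)-c1ccc(nn1)N1CCC(Oc2ccccc2C(F)(F)F)CC1)C=C.[Br-:3]`. O6-C2 forms and C2-Br3 breaks. The drawing shows a displacement of halide from an alkyl halide by an aryloxide. In the substrate the negative charge stands on O6, which is bonded to C1; in the products it stands on Br3. In the allyl bromide C2 is a methylene carbon bonded to Br3 and to the vinyl group; in the allyl product it is bonded to O6.

What has to be known about the saddle point between these two sides? How high does it stand, in which kind of energy, and counted from which zero? A single figure answers none of these until all three are named. The convention comes first: the zero is the isolated molecules, in gas-phase electronic energy, where nothing else is named. Both energies and geometries stem from OrbMol v2, which is a neural network potential. For this step the computation finds an 8.4 kcal/mol barrier, in electronic energy, above the separated molecules. The path began from a single starting conformer.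

Does that number stay put once vibrations enter the count? The treatment of low modes after Grimme gives each vibration an entropy between that of a harmonic oscillator and that of a free rotor, the softer the vibration the closer to the rotor, while zero-point energy and enthalpy stay harmonic. Free energy (Grimme's treatment of low modes, 298 K, 1 atm) in place of electronic energy raises the barrier from the isolated molecules by 13.4 kcal/mol. The step then shows a 21.8 kcal/mol barrier, in free energy, above the separate molecules.

One question remains: above what is the barrier counted? The two partners can be taken apart from each other, or as the bound pair at the minimum on the reactant side. From the two partners' complex the electronic barrier is 10.3 kcal/mol higher than from the separated molecules. That second zero gives an 18.7 kcal/mol barrier, in electronic energy, above the two partners' complex. Beside it stands a 19.0 kcal/mol barrier, in free energy, above the complex of both partners. The potential imitates ωB97M-V/def2-TZVPD.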